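The bonds at stake in `C[C:9](C)=[N+:6](C(F)F)[B-:5](F)(F)[CH2:4][CH:1]=[CH2:3]>>C[C:9](C)([CH2:3][CH:1]=[CH2:4])[N:6](C(F)F)[B:5](F)F` are C3-C9, which has to be made, and C4-B5, which has to be broken. As drawn, from left to right, this step is a transfer of the allyl group from boron to the imine carbon within the adduct of an allylborane with an imine, over a ring of six, giving an aminoborane. In the reactant, B5 carries a formal negative charge and bears two fluorine atoms, the methylene carbon C4 and N6. N6 carries the formal positive charge; besides B5 it bears a difluoromethyl group and is drawn with a double bond to C9, and C9 bears two methyl groups. The allyl chain runs from C4 through the methine carbon C1 to the methylene end C3, with its double bond drawn between C1 and C3. In the same step, C1-C4 rises to a double bond, and C3-C1 and N6-C9 each drop to a single bond. The product is drawn without formal charges, with B5 bonded to three atoms and C9 to four. At the saddle point, C9, C3, C1, C4, B5 and N6 form a ring with a chair shape. A barrier is counted from the reactant at its lowest located minimum; every barrier here is an electronic energy at B3LYP-D3(BJ)/def2-SVP; the structures are the gas-phase ones throughout, and a solvent model is laid on them in single-point calculations. The barrier of this step is 5.8 kcal/mol in the gas phase, 7.3 kcal/mol in a conductor-like polarizable continuum model of acetonitrile, and the shift is +1.5 kcal/mol. Looking at all 81 counted steps of this class, the shift of the barrier has +2.1 kcal/mol as its median and +0.9 kcal/mol to +3.2 kcal/mol as the span of eight in ten; this step is one of the counted; it lies within that span. When a further step of the class is taken up, its barrier in the gas phase plus 2.1 kcal/mol stands for the one in the conductor-like model of acetonitrile; the margin that goes with the estimate is 1.2 kcal/mol (so far does the span reach from its median); no error of a continuum model is in that margin, only the spread of the shift; more than half of the median shift is margin here (1.2 kcal/mol of 2.1 kcal/mol): the direction carries to a further step, the size much less so. Worked through for this step, 5.8 kcal/mol plus 2.1 kcal/mol equals 7.9 kcal/mol, while the conductor-like model of acetonitrile gives 7.3 kcal/mol, and that leaves 0.6 kcal/mol, inside the margin; without the 2.1 kcal/mol of the rule the gap is 1.5 kcal/mol.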